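What could the forecaster see? Structures, the bonds that change, the level, the medium. What could it not see? Any number of the calculation. I take the same drawing and go step by step.

The step, as drawn: `CCC/[C:7](C)=[S+:1]/[O-:5].CC(C)[C:6]#[CH:2]>>CCC[C@:7]1(C)[S:1][O:5][C:6](C(C)C)=[CH:2]1`.

The step drawn here, read from left to right, is a 1,3-dipolar cycloaddition of a sulfine (a thiocarbonyl oxide) to an alkyne.

Partner A is `CCC/[C:7](C)=[S+:1]/[O-:5]`, which bears S1, O5 and C7, and partner B is `[CH:2]#[C:6]C(C)C`, which bears C2 and C6.

I read the drawing. In partner A, C7 carries a propyl group and a methyl group and is drawn doubly bonded to S1. S1 carries a positive charge, and O5 on it carries a negative one. In partner B, C6 carries an isopropyl group and C2 is the terminal carbon, and the two are joined by a triple bond. Two bonds must appear: C7-C2 forms and O5-C6 forms. The product has a ring of five atoms: C7, S1, O5, C6, C2. C2-C6 is drawn as a double bond in that ring, and C7-S1 has dropped to a single bond.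

Now the forecaster's reasoning. It reasoned that C7 would be the electrophilic end of the dipole and that O5 would be the nucleophilic end. It expected C2 to reach toward C7, and it expected O5 to close onto C6 with the carbon-oxygen bond lagging. The forecaster pictured both bonds still long at the saddle point. It concluded that the transition state should be central. The forecaster judged that the alkyl groups on C7 and C6 would push the barrier up. It reasoned that an unactivated alkyl alkyne should react only modestly with a sulfine that should be a weak dipole. It expected the complex of the partners to add a further cost.

Now the calculation. I start with the two forming bonds. The optimised transition state has C7-C2 at 2.15 Å at the transition state. The forecast of 2.15 Å for C7-C2 was exactly right, which counts as a hit. The same structure has O5-C6 at 2.29 Å. The forecast of 2.30 Å for O5-C6 was 0.01 Å too long, which counts as a hit. For scale, I take C7-C2 at 1.51 Å at the product end of the path and O5-C6 at 1.37 Å.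

Next I ask how far the bonds have come. The bond orders are of Wiberg's kind, in the IAO basis and the charges are IAO charges, at B3LYP-D3(BJ)/def2-SVP. At the saddle point I read a bond order of 0.37 for C7-C2 at the transition state and a bond order of 0.24 for O5-C6. The three remaining bonds of the ring carry a bond order of 1.27 for C7-S1, a bond order of 1.14 for S1-O5 and a bond order of 2.48 for C2-C6. C7-C2 has made 36% of its change in bond order, and O5-C6 has made 23% of its change in bond order. On average the two forming bonds stand at 30% of their change in bond order. The look of the transition state: the blind forecast that the transition state would be central does not hold: the transition state is early. The path runs in one stage, and along the path C7-C2 changes before O5-C6.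

What about charge between the partners? Partner B has given up 0.05 e of charge at the transition state, and partner A has taken up 0.05 e of charge at the transition state.

Then the frontier orbitals. I note the HOMO of partner B at -7.3 eV at B3LYP-D3(BJ)/def2-SVP and the LUMO of partner A at -1.7 eV at B3LYP-D3(BJ)/def2-SVP. The gap from the HOMO of partner B to the LUMO of partner A at B3LYP-D3(BJ)/def2-SVP, 5.6 eV, is smaller than the gap from the HOMO of partner A to the LUMO of partner B at B3LYP-D3(BJ)/def2-SVP, 7.4 eV.

Now I need energies. Barriers are counted from the complex of the two partners; unless something else is named they are given in free energy (harmonic, 1 atm), in the gas phase, at ωB97M-V/def2-TZVP//B3LYP-D3(BJ)/def2-SVP. Deforming the partners is the first cost. The electronic distortion energy of partner B at B3LYP-D3(BJ)/def2-SVP in the gas phase, 9.2 kcal/mol, is smaller than that of partner A, 18.0 kcal/mol. Against that cost stands an electronic interaction energy of -14.1 kcal/mol between the two distorted partners at the transition state at B3LYP-D3(BJ)/def2-SVP in the gas phase. For the whole step I write down a reaction energy in free energy (harmonic, 1 atm) between the minima at the two ends of the path at ωB97M-V/def2-TZVP//B3LYP-D3(BJ)/def2-SVP in the gas phase that comes to -38.0 kcal/mol.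

What remains is the height of the climb. I note a barrier in electronic energy above the separated molecules at B3LYP-D3(BJ)/def2-SVP in the gas phase that comes to 13.0 kcal/mol. The last height I commit to is a barrier in free energy (harmonic, 1 atm) above the complex of the two partners at ωB97M-V/def2-TZVP//B3LYP-D3(BJ)/def2-SVP in the gas phase that comes to 31.2 kcal/mol. The blind forecast of 27.0 kcal/mol for the barrier in free energy (harmonic, 1 atm) above the complex of the two partners at ωB97M-V/def2-TZVP//B3LYP-D3(BJ)/def2-SVP in the gas phase was 4.2 kcal/mol too low.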